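What can be read off the drawing before any number is asked for? The reactant `O=CC[C@H:6]1C[NH:7]1` is a three-membered ring of two carbons and one nitrogen. C6 is a ring carbon that carries H6 and a side chain, a methylene group that ends in an aldehyde. N7 is the ring nitrogen next to C6, and it bears one hydrogen of its own. In the product `O=CC[C-:6]1C[NH2+:7]1` the carbon C6 is drawn with a negative charge and N7 with a positive one. C6-H6 breaks. N7-H6 forms. The three reacting atoms make a ring of three at the transition state.

What would one expect from that alone? The forecaster reasoned that the carbonyl group stands one carbon too far from C6 to take up the new negative charge. It reasoned that the ring nitrogen would be a poor acceptor for a proton. With no surroundings to steady separated charges, the product was expected to lie high, and the barrier was expected to stand somewhat above it. The forecaster pictured the loss of one bond and the making of the other as a single motion seen from two ends, so it expected the two to change together. The forecaster inferred that the transition state should be late, and that the path should pass one saddle with no second stage.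

Two conventions have to be fixed before anything is checked. On energies, energies are given in electronic energy at B3LYP-D3(BJ)/def2-SVP in the gas phase, unless something else is named, and a barrier is counted from the minimum at the reactant end of the path. On bonds, by bond order is meant the Wiberg bond order in the IAO basis.

Where does H6 stand between its two partners near the reactant end of the stretch? At this level, 9% into the stretch of the path in which the bonds change, the energy at B3LYP-D3(BJ)/def2-SVP stands at 59.1 kcal/mol; N7-H6 is 1.62 Å long (bond order 0.09), C6-H6 is 1.13 Å long (0.85).

The next thing to know is where the top of the path lies and what holds H6 there. At this level, 54% into that stretch the energy stands at 77.8 kcal/mol; N7-H6 is 1.20 Å long (bond order 0.51), C6-H6 is 1.38 Å long (0.40). On the place of the saddle, the blind forecast that the transition state would be late does not hold: the transition state is central.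

How high is the climb? The calculation gives a barrier of 77.8 kcal/mol in electronic energy above the minimum at the reactant end of the path at B3LYP-D3(BJ)/def2-SVP in the gas phase, and beside it a barrier of 76.6 kcal/mol in electronic energy above the minimum at the reactant end of the path at ωB97M-V/def2-TZVP//B3LYP-D3(BJ)/def2-SVP in the gas phase. On the height, the blind forecast of 60.0 kcal/mol for the barrier in electronic energy above the minimum at the reactant end of the path at B3LYP-D3(BJ)/def2-SVP in the gas phase came out 17.8 kcal/mol too low.

Does the path hold anything besides this one saddle? On its shape, the blind forecast that the path would run in one stage holds: the path runs in one stage.

What remains is the sequence of the two bonds. At this level, C6-H6 reaches half of its change at 46% of the stretch of the path in which the bonds change, and N7-H6 reaches half of its change at 48% of that stretch. On the sequence, the blind forecast that the two bonds would change together along the path is left without a verdict here.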